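Two new bonds have to be made in `O=C1CC[N+:2](=[CH2:3])[N-:9]1.CCC[CH:7]=[CH2:4]>>CCC[C@H:7]1[N:9]2C(=O)CC[N:2]2[CH2:3][CH2:4]1`: C3-C4 and N9-C7. What is given up is one bond of each double bond: C3-N2 drops to a single bond, and C4-C7 drops to a single bond.

The step drawn here, read from left to right, is a 1,3-dipolar cycloaddition of an azomethine imine to an alkene.

On the left stands a five-membered ring built from a carbonyl group, two methylene groups and two adjacent nitrogens. N2 bears the formal positive charge and is double-bonded to C3, a methylene carbon outside the ring. N9 bears the formal negative charge and is bonded to the carbonyl carbon. The alkene is terminal: C4 is its methylene end, and C7 carries the propyl group. One new bond therefore joins carbon to carbon, and the other joins nitrogen to carbon. A new ring closes through N2, C3, C4, C7 and N9. The drawn product holds two five-membered rings that share the nitrogen-nitrogen bond. The formal charges on N2 and N9 are gone in that drawing, and C7 has become a stereocentre that carries the propyl group.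

The path treated here is the endo one, with the propyl group as the reference. The path has a single stage. What the drawing leaves open is the energy along the way and the place of the transition state on it.

Unless something else is named, an energy here is an electronic energy at B3LYP-D3(BJ)/def2-SVP in the gas phase and a barrier is counted from the complex of the two partners. Bond orders are Wiberg bond orders in the IAO basis and charges are IAO charges.

The pairs of atoms to watch are C3 with C4 and N9 with C7. Once 3% of the stretch of the path in which the bonds change lies behind, the electronic energy at B3LYP-D3(BJ)/def2-SVP in the gas phase has come to 4.5 kcal/mol above the complex of the two partners; C3-C4 measures 2.75 Å (bond order 0.06), N9-C7 measures 2.70 Å (0.05).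

Where on the path does the transition state lie? The transition state is reached at 42% of the stretch of the path in which the bonds change. How high does it stand? The calculation gives a 12.1 kcal/mol barrier at B3LYP-D3(BJ)/def2-SVP in the gas phase, in electronic energy, above the complex of the two partners. Beside it stands a 15.9 kcal/mol barrier at ωB97M-V/def2-TZVP//B3LYP-D3(BJ)/def2-SVP in the gas phase, in electronic energy, above the complex of the two partners.

How far have the two forming bonds come there? At the transition state the two forming bonds stand, on average, at 34% of their change in bond order; under 40% counts as early and over 60% as late, so it is early; the per cent of the stretch measures something else, the place on the way.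

At that same place the pairs to read are C3-C4 and N9-C7. Once 42% of the stretch of the path in which the bonds change lies behind, the electronic energy at B3LYP-D3(BJ)/def2-SVP in the gas phase has come to 12.1 kcal/mol above the complex of the two partners; C3-C4 measures 2.13 Å (bond order 0.42), N9-C7 measures 2.36 Å (0.26). The path goes on beyond the point at 42% of that stretch: the energy there is still 48.9 kcal/mol above the minimum at the product end of the path. Next comes a -36.8 kcal/mol reaction energy at B3LYP-D3(BJ)/def2-SVP in the gas phase, in electronic energy, between the minima at the two ends of the path.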